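`C[C:8](=[CH2:7])[C:1](c1c(F)c(F)c(F)c(F)c1F)=[N+:5]=[N-:6]`

How close does the end nitrogen N6 have to come to the methylene carbon C7 before this diazo compound commits to a ring?

Here is the step as drawn: `C[C:8](=[CH2:7])[C:1](c1c(F)c(F)c(F)c(F)c1F)=[N+:5]=[N-:6]>>C[C:8]1=[C:1](c2c(F)c(F)c(F)c(F)c2F)[N:5]=[N:6][CH2:7]1`. The step drawn here, read from left to right, is a 1,5-electrocyclisation of a vinyldiazo compound to a 3H-pyrazole.

Start with what the drawing demands. C7-N6 forms, and it is the one new bond on the page; nothing is drawn as breaking. The product holds a five-membered ring with its two nitrogens side by side. C8-C1 rises to a double bond. C7-C8 drops to a single bond, and so does C1-N5. The methyl group stays on C8 and the pentafluorophenyl ring stays on C1, so neither group sits on an end of the new bond. C7 is a plain methylene end.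

That leaves some practical questions. How long is the new bond at the transition state, and how much of the change has happened by then? What becomes of N5-N6, drawn as a double bond on both sides? Does charge pile up on either end of the new bond? What does the climb cost, and where does the step finish?

Two terms need fixing here: by bond order is meant the Wiberg bond order in the IAO basis, by charge the IAO charge, at B3LYP-D3(BJ)/def2-SVP. The calculation places C7-N6 at 2.20 Å at the transition state, with a C7-N6 bond order of 0.43. Elsewhere in the chain, the same structure shows a C8-C1 bond order of 1.34 and a C7-C8 bond order of 1.45, along with an N5-N6 bond order of 2.12. C7-N6 has made 38% of its change in bond order, and the transition state is early. Along the path the bonds change in one stage. The finished ring has C7-N6 at 1.47 Å at the product end of the path.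

Now the charge on the two ends. The path opens with C7 with a charge of -0.33 e at the reactant end of the path and N6 with a charge of -0.09 e. Next along the path come C7 with a charge of -0.34 e at the transition state and N6 with a charge of -0.08 e.

Then the cost. The level is ωB97M-V/def2-TZVP//B3LYP-D3(BJ)/def2-SVP in the gas phase and the energies are given in electronic energy, unless something else is named; a barrier is counted from the reactant at its lowest located minimum. The calculation gives a 24.1 kcal/mol barrier in electronic energy above the reactant at its lowest located minimum at ωB97M-V/def2-TZVP//B3LYP-D3(BJ)/def2-SVP in the gas phase.

Does the choice between toluene and acetonitrile move that climb? At B3LYP-D3(BJ)/def2-SVP, in electronic energy, the SMD (solvation model based on density) continuum model of toluene in place of the gas phase moves the barrier, counted from the reactant at its lowest located minimum, by 0.6 kcal/mol, which counts as about the same. At B3LYP-D3(BJ)/def2-SVP, in electronic energy, the SMD (solvation model based on density) continuum model of acetonitrile in place of the gas phase moves the barrier, counted from the reactant at its lowest located minimum, by 0.8 kcal/mol, which counts as about the same.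

And where does the step finish? The computed path closes with a reaction energy of -16.5 kcal/mol in electronic energy between the reactant and the product, each at its lowest located minimum at ωB97M-V/def2-TZVP//B3LYP-D3(BJ)/def2-SVP in the gas phase.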